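`[Pd:2](<-[C:5]1N(c2c(C)cc(cc2C)C)CCN1c1c(C)cc(cc1C)C)([CH2:3][CH2:1]c1c(cccc1)Nc1ncnc2cc(N)ncc21)[Br:4]`

Next to Pd2 stand C5, Br4 and the chain C3-C1, with an aryl ring on C1 that carries an amino-heteroaryl arm: `[Pd:2](<-[C:5]1N(c2c(C)cc(cc2C)C)CCN1c1c(C)cc(cc1C)C)([CH2:3][CH2:1]c1c(cccc1)Nc1ncnc2cc(N)ncc21)[Br:4]>>[PdH:2]<-1([Br:4])(<-[C:5]2N(CCN2c2c(C)cc(C)cc2C)c2c(C)cc(C)cc2C)<-[CH:1](c2ccccc2Nc2c3c(cc(nc3)N)ncn2)=[CH2:3]1`. The ligands of Pd2 at the start include a dimesityl imidazolidinylidene carbene and bromide. At the start H1 and C1 are held by Pd2 in an agostic contact that is not drawn. The drawing shows a beta-hydride elimination at palladium. In the drawing Pd2-H1 forms while C1-H1 breaks; C1 joins Pd2 as part of the bound alkene. Behind the geometries and energies stands the neural network potential OrbMol v2. At the start C3 stands across Pd2 from C5, at the end the former H1 from Br4, and no rearranged form was examined.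

The forecaster, who had the drawing, the type of step and a note on the start but no number, reasoned that the cost of opening a site on Pd2 was already paid, leaving only a short slide of H1 from C1 to the metal. That made the step look low in energy yet geometrically well advanced, as the agostic contact already placed H1 near Pd2. The carbene was judged a strong donor that made the metal rich enough to push electrons into the carbon-hydrogen antibonding orbital, while C3 opposite it was thought weakened and bromide opposite H1 was taken as a weak partner that accommodated the incoming hydride. The aryl group on C1 was expected to help the forming alkene a little through conjugation, and the amino-heteroaryl arm was dismissed as a remote spectator. Trading a strong carbon-hydrogen bond for a metal hydride and a modest alkene bond suggested a mildly uphill result, only just below the saddle. At that saddle the forecaster pictured Pd2-H1 as almost a full hydride bond and C1-H1 as stretched well beyond its agostic length.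

The calculation takes the migrating hydrogen first. C1-H1 goes from 1.22 Å in the starting form to 1.64 Å at the top of the barrier. The guess for C1-H1 at the saddle, 1.48 Å, came out 0.16 Å too short. Pd2-H1 goes from 1.56 Å at the top of the barrier to 1.53 Å in the final form. The guess for Pd2-H1 at the transition state, 1.58 Å, ended up 0.02 Å too long. The remaining contacts complete the geometry. Pd2-C1 moves from 2.29 Å in the starting form to 2.24 Å at the top of the barrier. Pd2-C3 passes from 2.02 Å in the starting form to 2.12 Å at the top of the barrier and to 2.28 Å in the final form. C3-C1 runs from 1.48 Å through 1.41 Å at the top of the barrier to 1.36 Å. Pd2-Br4 passes from 2.45 Å through 2.50 Å at the top of the barrier to 2.56 Å. At the top of the barrier Pd2-C5 reads 2.04 Å; it is 2.09 Å in the starting form and 1.99 Å in the final form.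

The energies come next. OrbMol v2 approximates ωB97M-V/def2-TZVPD, and a small network taught at this level on similar steps corrected the electronic energies. Zero-point energy is not part of the electronic energies, and a hydrogen moves in this step. Gas-phase electronic energy is meant, counted from the starting minimum. The calculation arrives at an activation barrier of 1.8 kcal/mol. The barrier comes from a single initial conformer. For the barrier the guess was 6.0 kcal/mol, 4.2 kcal/mol too high. Counted from the start, the final form is 3.6 kcal/mol lower. For end minus start the guess was 3.0 kcal/mol, 6.6 kcal/mol too high. In one direction, forward or back, the barrier is near the error of the method.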